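In `c1ccc([C:9]#[CH:6])nc1.C[S:8][OH:5]>>C[S@:8]([C:9](c1ccccn1)=[CH2:6])=[O:5]`, C6-H5 and C9-S8 form and O5-H5 breaks. The step drawn here, read from left to right, is a syn addition of a sulfenic acid to an alkyne over five centres, giving the vinyl sulfoxide. Partner A is `[CH:6]#[C:9]c1ccccn1`, which bears C6 and C9, and partner B is `C[S:8][OH:5]`, which bears H5, O5 and S8.

C9 carries the pyridine ring, joined at the ring carbon next to the nitrogen, and C6 carries its own hydrogen. S8 carries a methyl group, and O5 carries H5. So H5 has to pass from O5 to C6, while S8 has to find C9, the ring-bearing carbon. C6 and C9 are drawn with a triple bond on the left and a double bond on the right, and O5 and S8 with a single bond on the left and a double bond on the right. Three things have to be known before any energy is worth asking about: what the saddle point looks like, how far each bond has come, and whether anything stands between the two ends.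

Start with the geometry. How long are the three bonds at the saddle point? The optimised structure has C6-H5 at 1.66 Å and C9-S8 at 2.33 Å and O5-H5 at 1.06 Å at the transition state. The ends of the path give the yardstick, with O5-H5 measuring 0.98 Å at the reactant end of the path, C6-H5 measuring 1.10 Å at the product end of the path and C9-S8 measuring 1.85 Å.

Lengths of different bonds are hard to compare, so how far has each one come? The charges are IAO charges and the bond orders are of Wiberg's kind, in the IAO basis. The two forming bonds show a C6-H5 bond order of 0.22 at the transition state and a C9-S8 bond order of 0.37. C6-H5 has covered 21% of the way to its product bond order, and C9-S8 has covered 44% of the way to its product bond order. O5-H5 has covered 22% of the way to its product bond order. Which bond stands furthest along? At the transition state, C9-S8 is further along than C6-H5, and at the transition state, O5-H5 is less advanced than C9-S8. At the transition state, O5-H5 and C6-H5 are about equally far along. And what remains between the two alkyne carbons? The structure has a C6-C9 bond order of 2.36 at the transition state.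

Does anything intervene on the way? The path has a single stage, and along the path O5-H5 and C6-H5 change together. Where does the saddle point lie between the ends? On average the three forming and breaking bonds stand at 29% of their change in bond order at the transition state, and the saddle point is early.

Which partner supplies the electrons? Partner B has given up 0.22 e of charge at the transition state, and partner A has taken up 0.22 e of charge at the transition state. S8 carries 0.33 e on S8 at the reactant end of the path and 0.63 e on S8 at the transition state. C6 carries -0.22 e on C6 at the reactant end of the path and -0.35 e on C6 at the transition state.

Only now do energies enter, and here the level is B3LYP-D3(BJ)/def2-SVP in the gas phase, energies are told in electronic energy and a barrier is measured from the complex of the two partners, save where something else is named. For the frontier orbitals, the gap from the HOMO of partner B to the LUMO of partner A, 4.7 eV, is smaller than the gap from the HOMO of partner A to the LUMO of partner B, 6.8 eV. How high is the climb? The calculation gives a barrier of 10.3 kcal/mol at B3LYP-D3(BJ)/def2-SVP in the gas phase, in electronic energy, above the complex of the two partners. What does it cost to bend each partner into shape? The electronic distortion energy of partner A at B3LYP-D3(BJ)/def2-SVP in the gas phase, 17.3 kcal/mol, is larger than that of partner B, 6.3 kcal/mol. The two bent partners then meet with an electronic interaction energy of -23.0 kcal/mol between the two distorted partners at the transition state at B3LYP-D3(BJ)/def2-SVP in the gas phase. And where does the step end? It closes with a reaction energy of -21.4 kcal/mol at B3LYP-D3(BJ)/def2-SVP in the gas phase, in electronic energy, between the minima at the two ends of the path.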